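We start with the reaction as drawn on the board: `[CH2:8]=[N+:1]=[N-:9].COB(OC)[C:7]#[CH:5]>>COB(OC)[C:7]1=[CH:5][N:9]=[N:1][CH2:8]1`. Of the three atoms in the diazomethane chain, is it the central nitrogen whose charge turns more negative than any other on the way to the transition state?

The two molecules are diazomethane, `[CH2:8]=[N+:1]=[N-:9]`, and an ethynyl boronate with two methoxy groups on boron, `COB(OC)[C:7]#[CH:5]`. The product `COB(OC)[C:7]1=[CH:5][N:9]=[N:1][CH2:8]1` is a ring of five atoms that keeps the boronate group. Two bonds form, C8-C7 and N9-C5, and none breaks. For the starting point, at the reactant end of the path the two partners lie side by side in one complex.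

The IAO charges on the labelled atoms, at B3LYP-D3(BJ)/def2-SVP, in e, each at the reactant end of the path, at the transition state and at the product end: C8 -0.42, -0.27, -0.17; N1 0.23, 0.13, -0.12; N9 -0.16, -0.10, -0.13; C7 -0.17, -0.19, -0.16; C5 -0.17, -0.21, -0.06.

N1 is the central nitrogen of diazomethane, drawn with the formal positive charge, between the methylene carbon and the terminal nitrogen, and on the way to the transition state N1 has become more negative by 0.10 e: the largest such shift among the labelled atoms. C8 is the methylene carbon next to it, the end of the chain that bonds to the boron-bearing alkyne carbon, and on the way to the transition state C8 has become more positive by 0.15 e: the largest such shift among the labelled atoms.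

Bond by bond, the Wiberg order (IAO basis, at B3LYP-D3(BJ)/def2-SVP) at the reactant end of the path, the transition state, the product end: C8-C7 0.00, 0.30, 1.02; N9-C5 0.01, 0.29, 1.12; C8-N1 1.48, 1.34, 1.03; C7-C5 2.86, 2.52, 1.73; N1-N9 2.34, 2.27, 1.82.

The synchronicity at the transition state is 0.94: it is counted only over the bonds that form or break (C8-C7 and N9-C5), not over those that only change their order, and 1 would mean that all of them have gone through the same share of their change in bond order.

In the mode that belongs to the single imaginary frequency of 464i cm-1 at the transition state, C8-C7 has the largest share of the stretching of the two forming bonds: 61%.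

The Wiberg orders of an atom's own changing bonds, summed at the reactant end of the path, then at the transition state, then at the product end: N1 (C8-N1 and N1-N9): 3.82, 3.61, 2.85, with a value at the transition state that is neither its lowest nor its highest by as much as 0.10; C8 (C8-C7 and C8-N1): 1.48, 1.64, 2.05, with a value at the transition state that is neither its lowest nor its highest by as much as 0.10.

For the ring closure of the alkyne with the diazomethane chain, we get from the calculation an 18.7 kcal/mol barrier in electronic energy above the complex of the two partners at ωB97M-V/def2-TZVP//B3LYP-D3(BJ)/def2-SVP in the gas phase.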